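Student: When this terminal alkyne meets boron trichloride, in which order do the bonds change, and where along the path does the transition state lie?

Tutor: Good question, and we can take it slowly, starting at the reactant end of the path, where every bond is still as drawn on the left. Here is the reaction: `CC(C)(C)C[C:7]#[CH:2].Cl[B:4](Cl)[Cl:5]>>CC(C)(C)C/[C:7](=[CH:2]/[Cl:5])[B:4](Cl)Cl`. Read the left side atom by atom. C7 and C2 share the triple bond; C2 is the terminal carbon and carries one hydrogen, and C7 carries a methylene group with a tert-butyl group on it. B4 carries three chlorine atoms, and Cl5 is one of them. Now read the right side. B4, with its two remaining chlorine atoms, stands on C7, and Cl5 stands on C2. So C7-B4 forms, C2-Cl5 forms and B4-Cl5 breaks, while C7-C2 is drawn triple on the left and double on the right. The four atoms to keep in mind are C7, C2, B4 and Cl5. As drawn, from left to right, this step is a haloboration of an alkyne, boron and the halogen adding to one side over four centres.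

Two things stay open: the order of these bonds and the place of the transition state. We take them in turn as we walk along the path. One convention comes in here: what follows is electronic energy at B3LYP-D3(BJ)/def2-SVP in the gas phase, with each barrier counted from the complex of the two partners, wherever nothing else is named. Another concerns the bonds: the bond orders are of Wiberg's kind, in the IAO basis.

Keep your eye on C7 and B4 in the calculated path: once 24% of the stretch of the path in which the bonds change lies behind, the electronic energy at B3LYP-D3(BJ)/def2-SVP in the gas phase has come to 16.8 kcal/mol above the complex of the two partners; C7-B4 measures 1.93 Å (bond order 0.40), C2-Cl5 measures 2.67 Å (0.03), B4-Cl5 measures 1.84 Å (0.97).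

Where does the transition state lie? The transition state is reached at 42% of the stretch of the path in which the bonds change. The calculated saddle point carries a barrier of 20.2 kcal/mol in electronic energy above the complex of the two partners at B3LYP-D3(BJ)/def2-SVP in the gas phase. Next to it stands a barrier of 22.1 kcal/mol in electronic energy above the complex of the two partners at ωB97M-V/def2-TZVP//B3LYP-D3(BJ)/def2-SVP in the gas phase.

How far have the three bonds come at that point? Early or late is judged here by the bond orders: on average the three forming and breaking bonds have come 44% of their way at the transition state (early under 40%, late over 60%), which makes it central; the place on the way, in per cent of the stretch, is a second measure.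

And do the bonds change together or one after the other? Along the path C7-B4 changes before C2-Cl5, and along the path C7-B4 changes before B4-Cl5. What about the two bonds at Cl5, C2-Cl5 and B4-Cl5? Along the path C2-Cl5 and B4-Cl5 change together.

Then look at Cl5, between B4 and C2, as computed: once 50% of the stretch of the path in which the bonds change lies behind, the electronic energy at B3LYP-D3(BJ)/def2-SVP in the gas phase has come to 18.6 kcal/mol above the complex of the two partners; C7-B4 measures 1.62 Å (bond order 0.78), C2-Cl5 measures 2.21 Å (0.54), B4-Cl5 measures 2.03 Å (0.66).

At 50% of that stretch the path is not yet at its end: the energy there lies 31.0 kcal/mol above the minimum at the product end of the path. The calculation gives a reaction energy of -12.4 kcal/mol in electronic energy between the minima at the two ends of the path at B3LYP-D3(BJ)/def2-SVP in the gas phase.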